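`CC[c:6]1o[cH:2][cH:9][cH:8]1.N#C/[CH:1]=[CH:3]\C#N`

You start with the ring of six reacting atoms at the saddle point: C6, C8, C9, C2, C3 and C1, in that sequence round the ring. Where do these atoms come from? They come from this reaction: `CC[c:6]1o[cH:2][cH:9][cH:8]1.N#C/[CH:1]=[CH:3]\C#N>>CC[C@:6]12O[C@H:2]([CH:9]=[CH:8]1)[C@@H:3](C#N)[C@H:1]2C#N`. As drawn, from left to right, this step is a Diels-Alder reaction. What are the two molecules? One is a furan: C6 and C2 flank the ring oxygen, C8 and C9 complete the ring, C6 carries an ethyl group, and C2, C8 and C9 each carry a hydrogen. The other is an alkene with a C1-C3 double bond; C1 and C3 each carry one cyano group and one hydrogen, and the two cyano groups stand cis as drawn. Which bonds change? C6-C1 forms and C2-C3 forms. C1-C3 drops to a single bond. C6-C8 and C9-C2 each drop to a single bond, and C8-C9 rises to a double bond. The saddle point is exo, with cyano as the reference group. What is new in the product? The oxygen now bridges C6 and C2; C6 bears the ethyl group, the oxygen, C8 and C1, and C2 bears its hydrogen, the oxygen, C9 and C3. The two barriers are taken from the separated molecules; one level serves throughout, B3LYP-D3(BJ)/def2-SVP in the gas phase, for geometries and harmonic frequencies too; in this class two molecules meet at the saddle point. No vibration is ever at rest; what all of them keep at absolute zero is the zero-point energy, and its change enters the barrier. This step's barrier goes from 12.5 kcal/mol in electronic energy to 13.8 kcal/mol with zero-point energy: by +1.3 kcal/mol. The class is counted over 3,922 steps: their median correction is +1.7 kcal/mol, and four in five of them fall between +1.3 kcal/mol and +2.1 kcal/mol; the step told here lies at the lower end of that range. On a further step of the class add 1.7 kcal/mol to the electronic barrier and keep a margin of 0.4 kcal/mol: that held in at least four of five counted steps. Here: 14.2 kcal/mol by the sum, 13.8 kcal/mol by the calculation: 0.4 kcal/mol apart, inside the margin.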